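Let us start with what is drawn on the board: `Br[C:5]([CH:7]=[CH2:3])=[CH2:1].c1cncc(C[CH:4]=[O:9])c1>>Br[C:5]1=[CH:7][CH2:3][C@@H:4](Cc2cccnc2)[O:9][CH2:1]1`. On the diene, bromine sits on C5, which also carries the methylene end C1 and is joined to C7. C7 in turn carries the other methylene end, C3. On the aldehyde, C4 is the carbonyl carbon, doubly bonded to O9, and it carries one hydrogen and a methylene group that leads to a pyridine ring.

We draw two new bonds, C3-C4 and C1-O9, and a six-membered ring closes in the product, with bromine still on C5. C7-C5 rises to a double bond, while C3-C7, C5-C1 and C4-O9 each drop to a single bond.

As drawn, from left to right, this step is a hetero-Diels-Alder reaction of a diene with a heterodienophile.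

At the saddle point the reacting atoms form a ring of six atoms, and the transition state is exo. We have one set of geometries: the saddle point and the minima on both sides are optimised at B3LYP-D3(BJ)/def2-SVP, and every other level is a single-point calculation on those structures. How high is the barrier at each level? What reaction energy does each level give? And how far does each barrier lie from the one at the level of the geometries?

For what comes now, energies are given in electronic energy at B3LYP-D3(BJ)/def2-SVP in the gas phase and a barrier is counted from the separated molecules, unless something else is named. The saddle point starts us off with a 19.5 kcal/mol barrier at B3LYP-D3(BJ)/def2-SVP in the gas phase, in electronic energy, above the separated molecules. Our first single point on these structures yields a 23.3 kcal/mol barrier at B3LYP-D3(BJ)/def2-TZVP//B3LYP-D3(BJ)/def2-SVP in the gas phase, in electronic energy, above the separated molecules. Turning to another functional, we write down a 21.4 kcal/mol barrier at M06-2X/6-31G(d)//B3LYP-D3(BJ)/def2-SVP in the gas phase, in electronic energy, above the separated molecules. Beside it goes a 25.6 kcal/mol barrier at M06-2X/def2-TZVP//B3LYP-D3(BJ)/def2-SVP in the gas phase, in electronic energy, above the separated molecules. A further functional supplies a 25.5 kcal/mol barrier at ωB97M-V/def2-TZVP//B3LYP-D3(BJ)/def2-SVP in the gas phase, in electronic energy, above the separated molecules. The last entry on the board is a 22.9 kcal/mol barrier at ωB97X-D/def2-SVP//B3LYP-D3(BJ)/def2-SVP in the gas phase, in electronic energy, above the separated molecules.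

Now the reaction energies, taken from the minima on both sides. We begin with a reaction energy of -29.8 kcal/mol at B3LYP-D3(BJ)/def2-SVP in the gas phase, in electronic energy, between the separate, relaxed molecules of the two sides. Beside it we write a reaction energy of -22.8 kcal/mol at B3LYP-D3(BJ)/def2-TZVP//B3LYP-D3(BJ)/def2-SVP in the gas phase, in electronic energy, between the separate, relaxed molecules of the two sides. Then come a reaction energy of -36.1 kcal/mol at M06-2X/6-31G(d)//B3LYP-D3(BJ)/def2-SVP in the gas phase, in electronic energy, between the separate, relaxed molecules of the two sides and a reaction energy of -30.2 kcal/mol at M06-2X/def2-TZVP//B3LYP-D3(BJ)/def2-SVP in the gas phase, in electronic energy, between the separate, relaxed molecules of the two sides. The list closes with a reaction energy of -29.9 kcal/mol at ωB97M-V/def2-TZVP//B3LYP-D3(BJ)/def2-SVP in the gas phase, in electronic energy, between the separate, relaxed molecules of the two sides and a reaction energy of -35.5 kcal/mol at ωB97X-D/def2-SVP//B3LYP-D3(BJ)/def2-SVP in the gas phase, in electronic energy, between the separate, relaxed molecules of the two sides.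

That leaves the barriers again, each set against the level of the geometries, in the order we have been using. With B3LYP-D3(BJ)/def2-SVP as the reference, B3LYP-D3(BJ)/def2-TZVP//B3LYP-D3(BJ)/def2-SVP gives a barrier, counted from the separated molecules, that is 3.8 kcal/mol higher, in electronic energy in the gas phase. Then, with B3LYP-D3(BJ)/def2-SVP as the reference, M06-2X/6-31G(d)//B3LYP-D3(BJ)/def2-SVP gives a barrier, counted from the separated molecules, that is 1.9 kcal/mol higher, in electronic energy in the gas phase. For the entry beside it, with B3LYP-D3(BJ)/def2-SVP as the reference, M06-2X/def2-TZVP//B3LYP-D3(BJ)/def2-SVP gives a barrier, counted from the separated molecules, that is 6.1 kcal/mol higher, in electronic energy in the gas phase. Going on down the board, with B3LYP-D3(BJ)/def2-SVP as the reference, ωB97M-V/def2-TZVP//B3LYP-D3(BJ)/def2-SVP gives a barrier, counted from the separated molecules, that is 6.0 kcal/mol higher, in electronic energy in the gas phase. And for the last entry, with B3LYP-D3(BJ)/def2-SVP as the reference, ωB97X-D/def2-SVP//B3LYP-D3(BJ)/def2-SVP gives a barrier, counted from the separated molecules, that is 3.4 kcal/mol higher, in electronic energy in the gas phase.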